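`C[Si](C)(C)C[C:2](=O)[O:8]/[CH:3]=[CH:5]\[CH:1]=[N:7]\C>>C[Si](C)(C)C[C:2](=O)[N:7](C)/[CH:1]=[CH:5]\[CH:3]=[O:8]`

`COc1ccc([C:2](=O)[O:8]/[CH:3]=[CH:5]\[CH:1]=[N:7]\C)cc1>>COc1ccc([C:2](=O)[N:7](C)/[CH:1]=[CH:5]\[CH:3]=[O:8])cc1`

The two reactions drawn here belong to one class: read from left to right, each is a 1,5-shift of an acyl group from oxygen to nitrogen.

Both reactions start from the same five-atom chain of O8, C3, C5, C1 and N7. The oxygen O8 is joined to the alkene carbon C3, a double bond links C3 and C5, a single bond links C5 and C1, and C1 carries a double bond to the imine nitrogen N7, which bears a methyl group. O8 is also the single-bonded oxygen of an ester whose carbonyl carbon is C2, and the imine stands at the other end of the chain. In both reactions, N7-C2 forms and O8-C2 breaks. Along the chain, C3-O8 rises to a double bond, C5-C3 drops to a single bond, C1-C5 rises to a double bond and N7-C1 drops to a single bond. The one group that is changed sits on C2, the atom that gains the bond to N7 and loses the bond to O8. In the (trimethylsilyl)methyl member, C2 carries a methylene carbon, which bears a silicon atom with three methyl groups. In the 4-methoxyphenyl member, C2 carries a benzene ring directly, with a methoxy group on the ring carbon opposite the point of attachment. Each product is an amide in which N7 bears C2, the methyl group and C1. From C1, a double bond runs to C5, and C5 is joined to C3, now an aldehyde carbon with O8 as its carbonyl oxygen.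

The barriers are given at B3LYP-D3(BJ)/def2-SVP, in the gas phase, all of them; both members' barriers are counted from the reactant at its lowest located minimum; no structure is optimised anew for the other kind of energy: geometries and harmonic frequencies are those of B3LYP-D3(BJ)/def2-SVP; at 1.0 kcal/mol or less a gap counts as too close to call; a free energy here means 298.15 K and an ideal gas at 1 atm for every molecule. In electronic energy one finds a barrier of 13.7 kcal/mol for the (trimethylsilyl)methyl member and of 13.1 kcal/mol for the 4-methoxyphenyl member: the two lie 0.6 kcal/mol apart, too close to call. In free energy, the (trimethylsilyl)methyl member has a barrier of 15.9 kcal/mol and the 4-methoxyphenyl member one of 14.2 kcal/mol; between the two lies a gap of 1.7 kcal/mol, the 4-methoxyphenyl member being the lower. The (trimethylsilyl)methyl member's barrier moves by +2.2 kcal/mol from electronic energy to free energy, the 4-methoxyphenyl member's by +1.1 kcal/mol; the gap between the two, counted as the 4-methoxyphenyl member's barrier less the (trimethylsilyl)methyl member's, changes from -0.6 kcal/mol to -1.7 kcal/mol, by 1.1 kcal/mol. With 171 pairs of 150 reactions of this class counted, the median size of a barrier's move is 2.2 kcal/mol, that of a gap's move 0.4 kcal/mol; 1.0 kcal/mol or less is the move of eight gaps in ten; of the 104 pairs whose gap is called in electronic energy, the order in free energy is the same in 93, the reverse in none and too close to call in 11; this pair is one of those counted. For a further pair of this class, carry the gap over from electronic energy to free energy unchanged and allow 1.0 kcal/mol, which covers eight cases of ten; a barrier by itself moves by 2.2 kcal/mol in the median, at least twice as far as a gap (0.4 kcal/mol); how true the harmonic treatment is lies outside these numbers. This pair's gap moves by 1.1 kcal/mol, beyond the allowance of 1.0 kcal/mol; in electronic energy the two are too close to call; in free energy the 4-methoxyphenyl member has the lower barrier.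

How often such an estimate holds was counted on some computed cases of the class; for further cases it may hold less often.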